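`COC[C@H:8]1[C:1](=O)[CH:3]=[C:4]1c1ccccc1>>COC/[CH:8]=[C:4](/c1ccccc1)[CH:3]=[C:1]=O`

`O=[C:1]1[CH:3]=[C:4](c2ccccc2)[C@@H:8]1C(F)(F)F>>O=[C:1]=[CH:3]/[C:4](c1ccccc1)=[CH:8]\C(F)(F)F`

As drawn, from left to right, either reaction is an electrocyclic ring opening of a cyclobutenone to a vinylketene.

The two structures differ in one group: the methoxymethyl member bears a methoxymethyl group on C8, and the trifluoromethyl member bears a trifluoromethyl group on that same atom. The methoxymethyl group is a methylene carbon joined to an oxygen that carries a methyl group; the trifluoromethyl group is a carbon with three fluorine atoms. The rest of the two reactants is alike. Each reactant is a four-membered ring of carbon atoms with a ketone carbonyl, one ring double bond and a phenyl group on one carbon of that double bond. Around the ring, the labelled atoms run C1, C3, C4, C8 and back to C1. C1 is the carbonyl carbon, C3 carries one hydrogen, C4 carries the phenyl group, and C8 carries one hydrogen beside the varied group.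

The bond changes are the same in both members. C1-C8 breaks, and no bond forms between atoms that were apart. C1-C3 rises to a double bond, C4-C8 rises to a double bond, and C3-C4 drops to a single bond. The varied group stands directly on C8, one end of the breaking bond. Each product is an open chain running from the oxygen through C1, C3 and C4 to C8, with the phenyl group on C4 and the varied group on C8; C1 has double bonds to oxygen and to C3.

Both members' barriers are counted from the reactant at its lowest located minimum; every barrier below is an electronic energy at B3LYP-D3(BJ)/def2-SVP; one set of geometries, from the gas phase, serves both media; no lower barrier is named where the two lie within 1.0 kcal/mol.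

For the methoxymethyl member the barrier in the gas phase is 27.5 kcal/mol, for the trifluoromethyl member it is 25.3 kcal/mol; the trifluoromethyl member's is the lower by 2.2 kcal/mol.

In a conductor-like polarizable continuum model of acetonitrile the calculation gives 28.5 kcal/mol for the methoxymethyl member and 26.9 kcal/mol for the trifluoromethyl member; between the two lies a gap of 1.6 kcal/mol, the trifluoromethyl member being the lower.

The methoxymethyl member's barrier moves by +1.0 kcal/mol from the gas phase to the conductor-like model of acetonitrile, the trifluoromethyl member's by +1.6 kcal/mol: the gap (the trifluoromethyl member's barrier less the methoxymethyl member's) goes from -2.2 kcal/mol to -1.6 kcal/mol and so moves by 0.6 kcal/mol.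

Across 350 counted pairs of 307 reactions in this class, the same change of medium moves a barrier by 1.4 kcal/mol in the median and a pair's gap by 0.4 kcal/mol, sizes without sign; eight of ten gaps move by 0.7 kcal/mol or less; among the 237 pairs with a called gap in the gas phase the order is the same in the conductor-like model of acetonitrile for 213, the other way round for none and too close to call for 24; the count holds this pair too.

With a further pair of the class in view, the gap in the conductor-like model of acetonitrile is estimated as the gap in the gas phase, plus or minus 0.7 kcal/mol in eight cases of ten; against a gap's 0.4 kcal/mol, a barrier's own median move is 1.4 kcal/mol: twice as much or more; the 0.7 kcal/mol comes from the spread of the gaps' moves and holds nothing of the error of the continuum model.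

This pair's gap moves by 0.6 kcal/mol, within the 0.7 kcal/mol that eight of ten keep; the order of the two holds, with the trifluoromethyl member the lower in the gas phase as in the conductor-like model of acetonitrile.

How often such an estimate holds was counted on some computed cases of the class; for further cases it may hold less often.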